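Two molecules, and I look at what sits on the reacting atoms: `Clc1cccc([N:8]=[N+:2]=[N-:3])c1.N#C[C:5](C#N)=[CH2:6]>>N#C[C:5]1(C#N)[N:3]=[N:2][N:8](c2cccc(Cl)c2)[CH2:6]1`. C5 carries two cyano groups. C6, at the other end of the alkene, is a bare methylene end. N8 carries the aryl ring, with a chlorine meta to the azide. N3 is the terminal nitrogen and carries nothing. N2 stands between them.

So I read off the change. N8-C6 forms. N3-C5 forms. C6-C5 drops to a single bond, and so does N8-N2. The product has a five-membered ring.

As drawn, from left to right, this step is a 1,3-dipolar cycloaddition of an azide to an alkene.

What can I draw from the structures alone? One would expect the filled orbital of the azide to meet the empty orbital of the alkene. The forecaster reasoned that the two cyano groups make the alkene strongly electron-poor. It mistook N3 for the nucleophilic end of the azide, which is in fact the substituted nitrogen N8, and it reasoned that C6 should be the most electrophilic carbon. From that mistake about N3, the forecaster judged that the link from N3 to C5 runs against the supposed polarity and should raise the barrier. The forecaster thought that the dicyano carbon would also have to accommodate the incoming nitrogen. The electrophilic alkene should still keep the barrier accessible, and the meta chlorine should lower it slightly. For the energy of the whole step, the forecaster reasoned that trading pi bonds for sigma bonds would make the step clearly downhill. It expected part of that gain to go with the conjugation given up by the cyano groups and the aryl group.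

Now the calculation. I fix my terms: what follows is electronic energy at ωB97M-V/def2-TZVP on geometries from B3LYP-D3(BJ)/def2-SVP in the gas phase, with each barrier counted from the separated molecules, wherever nothing else is named.

How high is the saddle point? The calculation finds a barrier that comes to 16.0 kcal/mol in electronic energy above the separated molecules at ωB97M-V/def2-TZVP//B3LYP-D3(BJ)/def2-SVP in the gas phase.

The blind forecast of 21.0 kcal/mol for the barrier in electronic energy above the separated molecules at ωB97M-V/def2-TZVP//B3LYP-D3(BJ)/def2-SVP in the gas phase was 5.0 kcal/mol too high.

That bare value is my base. I move up one kind of energy at a time. The next entry is a barrier that comes to 16.9 kcal/mol in electronic energy with zero-point energy above the separated molecules at ωB97M-V/def2-TZVP//B3LYP-D3(BJ)/def2-SVP in the gas phase. Then I write down a barrier that comes to 16.6 kcal/mol in enthalpy above the separated molecules at ωB97M-V/def2-TZVP//B3LYP-D3(BJ)/def2-SVP in the gas phase. The next step up brings in a barrier that comes to 28.7 kcal/mol in free energy (harmonic, 1 atm) above the separated molecules at ωB97M-V/def2-TZVP//B3LYP-D3(BJ)/def2-SVP in the gas phase. A different handling of the soft vibrations leads to a barrier that comes to 30.0 kcal/mol in free energy (low modes after Grimme, 1 atm) above the separated molecules at ωB97M-V/def2-TZVP//B3LYP-D3(BJ)/def2-SVP in the gas phase.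

One choice remains. The standard state of a free energy of dissolved molecules is a fixed reference concentration, the same for every species, in place of a fixed pressure. I note a barrier that comes to 26.8 kcal/mol in free energy (harmonic, 1 M) above the separated molecules at ωB97M-V/def2-TZVP//B3LYP-D3(BJ)/def2-SVP in the gas phase. With the soft vibrations handled the other way, I note a barrier that comes to 28.1 kcal/mol in free energy (low modes after Grimme, 1 M) above the separated molecules at ωB97M-V/def2-TZVP//B3LYP-D3(BJ)/def2-SVP in the gas phase.

Where does the count begin? Up to now it began at the separated molecules. The two partners also form a complex, and that minimum opens the path. From there I read a barrier that comes to 20.4 kcal/mol in electronic energy above the complex of the two partners at ωB97M-V/def2-TZVP//B3LYP-D3(BJ)/def2-SVP in the gas phase. Beside it I set a barrier that comes to 23.9 kcal/mol in free energy (harmonic, 1 M) above the complex of the two partners at ωB97M-V/def2-TZVP//B3LYP-D3(BJ)/def2-SVP in the gas phase. Counted from the complex of the two partners the barrier in electronic energy at B3LYP-D3(BJ)/def2-SVP in the gas phase is 6.1 kcal/mol higher than counted from the separated molecules. One caution: in a basis of this size each partner borrows the other's basis functions once the two are close, which lowers the complex and the transition state by a few kcal/mol against the separated molecules (basis-set superposition).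

Now I go to the far end of the path. I reach a reaction energy that comes to -15.8 kcal/mol in electronic energy between the minima at the two ends of the path at ωB97M-V/def2-TZVP//B3LYP-D3(BJ)/def2-SVP in the gas phase. I also note a reaction energy that comes to -10.2 kcal/mol in electronic energy between the minima at the two ends of the path at B3LYP-D3(BJ)/def2-SVP in the gas phase. I take a reaction energy that comes to -20.3 kcal/mol in electronic energy between the separate, relaxed molecules of the two sides at ωB97M-V/def2-TZVP//B3LYP-D3(BJ)/def2-SVP in the gas phase.

The blind forecast of -30.0 kcal/mol for the reaction energy in electronic energy between the separate, relaxed molecules of the two sides at ωB97M-V/def2-TZVP//B3LYP-D3(BJ)/def2-SVP in the gas phase was 9.7 kcal/mol too low.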